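At the reactant end of the path stand two molecules, and the drawing already says which atoms have to meet. The reaction as drawn is `FC(F)[C:3]#[N+:2][N-:1]c1ccccc1.c1csc([CH:6]=[O:7])c1>>FC(F)[C:3]1=[N:2][N:1](c2ccccc2)[C@H:6](c2cccs2)[O:7]1`. The step drawn here, read from left to right, is a 1,3-dipolar cycloaddition of a nitrile imine to a carbonyl group.

In the nitrile imine, three atoms form a chain. C3 carries the difluoromethyl group and is drawn with a triple bond to N2, which bears the formal positive charge. N2 is joined by a single bond to N1, which bears the formal negative charge and the phenyl ring. The aldehyde supplies the carbonyl group: C6 carries one hydrogen and a thiophene ring, attached at the ring carbon next to sulfur, and is drawn with a double bond to O7.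

Two bonds form: C3-O7 and N1-C6. The two ends of the chain reach the two atoms of the carbonyl group. In the drawn product, C3, N2, N1, C6 and O7 make up a five-membered ring, with C3 double-bonded to N2 and single-bonded to O7. O7-C6 drops to a single bond. C6 keeps its hydrogen and its thiophene ring and is drawn as a stereocentre, and N1 keeps the phenyl ring. No formal charge remains in the drawing of the product.

Two conventions hold from here on. Unless the sentence names something else, read every energy as electronic energy at B3LYP-D3(BJ)/def2-SVP in the gas phase and every barrier as measured from the complex of the two partners. By bond order is meant the Wiberg bond order in the IAO basis.

The atoms to look at are the pairs that have to meet, C3 with O7 and N1 with C6. How far apart do they stand, and at what energy, on the stretch of the path in which the bonds change? 25% of the way along the stretch of the path in which the bonds change, the electronic energy at B3LYP-D3(BJ)/def2-SVP in the gas phase lies 13.5 kcal/mol above the complex of the two partners; C3-O7 measures 2.08 Å (bond order 0.20), N1-C6 measures 2.49 Å (0.14).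

The ring that closes holds five atoms: C3, N2, N1, C6 and O7. Where does the transition state lie? The transition state is reached at 34% of the stretch of the path in which the bonds change. The calculation puts the climb to it at a barrier of 14.5 kcal/mol at B3LYP-D3(BJ)/def2-SVP in the gas phase, in electronic energy, above the complex of the two partners. Beside that value stands a barrier of 14.6 kcal/mol at ωB97M-V/def2-TZVP//B3LYP-D3(BJ)/def2-SVP in the gas phase, in electronic energy, above the complex of the two partners.

How far have the bond changes come at that point? Judged by how far the bond changes have come at the transition state, 26% on average (under 40% early, over 60% late), the transition state is early; the per cent of the stretch says where it lies on the way, which is another measure. Along the path the bonds change in one stage.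

What do C3-O7 and N1-C6 look like on the descent from the transition state? 50% of the way along the stretch of the path in which the bonds change, the electronic energy at B3LYP-D3(BJ)/def2-SVP in the gas phase lies 10.0 kcal/mol above the complex of the two partners; C3-O7 measures 1.71 Å (bond order 0.62), N1-C6 measures 2.29 Å (0.34). The path goes on beyond the point at 50% of that stretch: the energy there is still 41.0 kcal/mol above the minimum at the product end of the path. The calculation finds a reaction energy of -31.0 kcal/mol at B3LYP-D3(BJ)/def2-SVP in the gas phase, in electronic energy, between the minima at the two ends of the path. B3LYP-D3(BJ)/def2-SVP puts this step's reaction energy too high: on the same geometries ωB97M-V/def2-TZVP gives -41.3 kcal/mol.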